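Which bonds change in the step `N#CC[C:7](CC#N)=[S+:2][O-:4].C[C:9]#[C:1]c1ncco1>>C[C:9]1=[C:1](c2ncco2)[C:7](CC#N)(CC#N)[S:2][O:4]1`, and what barrier does it have?

The bonds to be made are C7-C1 and O4-C9, while C7-S2 drops to a single bond and C1-C9 drops to a double bond. As drawn, from left to right, this step is a 1,3-dipolar cycloaddition of a sulfine (a thiocarbonyl oxide) to an alkyne.

The sulfine is a chain of three atoms: C7 is double-bonded to S2, and S2 is single-bonded to O4. S2 carries the positive formal charge and O4 the negative one. C7 bears two cyanomethyl groups, identical as drawn, each a methylene carbon that ends in a cyano group. The alkyne has its triple bond between C1 and C9. C9 bears a methyl group. C1 bears an oxazole ring, joined through the ring carbon that stands between the ring nitrogen and the ring oxygen. The two ends of the sulfine chain meet the two alkyne carbons: C7 takes C1, the carbon with the oxazole ring, and O4 takes C9, the carbon with the methyl group. At the saddle point the reacting atoms form a ring of five atoms. The product holds a new five-membered ring, closed by the C7-C1 and O4-C9 bonds. C7 now bears S2, C1 and the two cyanomethyl groups. S2 bears C7 and O4, and neither S2 nor O4 carries a formal charge. O4 is bonded to S2 and C9, and C9 bears O4 and the methyl group.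

Counted from the complex of the two partners: electronic energies, gas phase, geometries from B3LYP-D3(BJ)/def2-SVP throughout. 24.7 kcal/mol at B3LYP/def2-SVP, 20.8 kcal/mol at B3LYP-D3(BJ)/def2-SVP: this step's barrier moves by -3.9 kcal/mol between the two. Over 50 steps of the class, computed alike, that change has a median of -2.9 kcal/mol; its middle eight tenths run from -4.0 kcal/mol to -1.4 kcal/mol: this step lies inside that span. What carries over to a next step computed alike is the barrier at B3LYP/def2-SVP plus the class's median, with an allowance of 1.5 kcal/mol, as an estimate of the barrier at B3LYP-D3(BJ)/def2-SVP: eight of ten or more of the counted steps lay inside. Left as it stands, this step's 24.7 kcal/mol at B3LYP/def2-SVP lies 3.9 kcal/mol from its barrier at B3LYP-D3(BJ)/def2-SVP; the sum with the median, 21.8 kcal/mol, is 1.0 kcal/mol off, within the allowance. This step is itself among the 50 steps counted.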